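For the step `C[C@@:9]1(C=O)[CH2:7][C:8](=O)[O:6]1>>C[C:9](C=O)=[CH2:7].O=[C:8]=[O:6]`, which bonds change at the reacting atoms, and how high is the barrier?

C7-C8 and C9-O6 have to break, C7-C9 rises to a double bond, and O6-C8 rises to a double bond. All four of these bonds belong to one ring. The reactant `C[C@@:9]1(C=O)[CH2:7][C:8](=O)[O:6]1` holds a four-membered ring with an ester group built into it. Reading round that ring gives C9, C7, C8, O6 and back to C9.

Each ring atom has its own surroundings. C9 carries four different groups, namely the methyl group, the formyl group, the ring methylene C7 and the ring oxygen O6, and it is a stereocentre as drawn. C7 is a methylene carbon bonded to C8 and C9. C8 is the carbonyl carbon of the ester group, bonded to C7, to O6 and to its doubly bonded oxygen. O6 is the ring oxygen that links C8 to C9.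

Now trace the atoms into the products. With C7-C8 and C9-O6 broken, the ring comes apart into two fragments. One fragment holds C7 and C9, with the methyl group and the formyl group still on C9. This is `[CH2:7]=[C:9](C)C=O`, an aldehyde with a methylene end, in which C7-C9 is a double bond. C9 now has three neighbours, so the stereocentre is gone. The other fragment holds C8, O6 and the carbonyl oxygen. This is `O=[C:8]=[O:6]`, carbon dioxide, in which O6-C8 is a double bond. No hydrogen changes its atom anywhere in the step as drawn. At the saddle point between the reactant and these products, the formyl group's carbonyl is s-cis to the forming C7-C9 double bond.

No structure was relaxed in a solvent: each number there rests on single points at the gas-phase geometries and is set against the gas phase; energies are electronic, at B3LYP-D3(BJ)/def2-SVP, the barrier counted from the minimum at the reactant end of the path; 0.5 kcal/mol or less counts as about the same. For this step the calculation gives a barrier of 34.6 kcal/mol in the gas phase. With the conductor-like model, acetonitrile lowers the barrier by 2.6 kcal/mol; toluene lowers it by 1.3 kcal/mol. With SMD, acetonitrile lowers the barrier by 2.8 kcal/mol; toluene lowers it by 1.3 kcal/mol. C9 keeps its methyl group and its formyl group on both sides of the arrow. For each solvent the two continuum models, the conductor-like one and SMD, give barriers within 0.5 kcal/mol of each other. Charges are IAO charges. The labelled atoms are O6, C7, C8 and C9, the atoms of the drawn ring, where C7-C8 and C9-O6 break, C7-C9 rises to a double bond and O6-C8 rises to a double bond. The labelled atoms bear 0.24 e more charge, whatever its sign, at the transition state than at the reactant end of the path. Take 100 steps computed alike whose labelled atoms bear over 0.10 e more charge, signs aside, at the transition state: acetonitrile in the conductor-like model lowers the barrier in 64 of them, leaves it about the same in 20 and raises it in 16; this step is among the 64 with the lower barrier; in SMD acetonitrile lowers this step's barrier.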